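`CC(C)[C:9]1=[C:6](C)[CH2:4]N(C)[CH2:3]1`

What does putting a bromine atom in place of the isopropyl group on C9 do to the barrier and the transition state for loss of a hydrogen molecule from a five-membered nitrogen ring?

The reactant `CC(C)[C:9]1=[C:6](C)[CH2:4]N(C)[CH2:3]1` carries H3 on C3 and H4 on C4, the two ring carbons joined to the nitrogen, and that nitrogen bears a methyl group. C9 and C6 are the two doubly bonded ring carbons. C6 bears a methyl group, and C9 bears the isopropyl group. In `CN1[CH2:3][C:9](Br)=[C:6](C)[CH2:4]1` a bromine atom stands on C9 and nothing else differs. The varied group therefore sits next to C3, an atom that loses a bond, and not on an atom that loses one. The isopropyl member reacts as `CC(C)[C:9]1=[C:6](C)[CH2:4]N(C)[CH2:3]1>>CC(C)[c:9]1[c:6](C)[cH:4]n(C)[cH:3]1.[H][H]`. H3-H4 forms, H3-C3 and C4-H4 break, C3-C9 and C6-C4 rise to double bonds and C9-C6 drops to a single bond, all in the same step.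

The forecaster reasoned that the group on C9 would act only through the adjacent H3-C3 and the ring being formed. The forecaster reasoned that bromine would draw electron density from C9 and C3 and would loosen H3-C3. The forecaster argued that the isopropyl group would push density into the alkene and work against the polarization of the hydrogen transfer. The forecaster pictured that group near C3, where it could get in the way of H3 on its path to H4. The forecaster concluded that the bromo member would have the lower barrier and guessed a figure for the gap.

The level here is ωB97M-V/def2-TZVP//B3LYP-D3(BJ)/def2-SVP in the gas phase and the kind of energy electronic energy, save where another is named; a barrier is measured from the reactant at its lowest located minimum. The blind forecast that the bromo member would have the lower barrier does not hold: the barrier in electronic energy above the reactant at its lowest located minimum at ωB97M-V/def2-TZVP//B3LYP-D3(BJ)/def2-SVP in the gas phase for the isopropyl member, 48.9 kcal/mol, is lower than that for the bromo member, 50.1 kcal/mol. On the size of the gap, the blind forecast of 1.3 kcal/mol for the gap by which the bromo member would lie below the other, both barriers taken in electronic energy above the reactant at its lowest located minimum at ωB97M-V/def2-TZVP//B3LYP-D3(BJ)/def2-SVP in the gas phase, came out 2.5 kcal/mol too large. Going from one member to the other, the barrier in electronic energy above the reactant at its lowest located minimum at ωB97M-V/def2-TZVP//B3LYP-D3(BJ)/def2-SVP in the gas phase of the bromo member lies 1.2 kcal/mol above that of the isopropyl member.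

Now the transition states. The group stands next to C3. The next bond to ask about is H3-C3, and then C4-H4. In the calculation, H3-C3 at the transition state of the isopropyl member, 1.51 Å, and C4-H4, 1.51 Å, are about the same. For the other member, H3-C3 at the transition state of the bromo member, 1.50 Å, and C4-H4, 1.52 Å, are about the same. Bond orders are Wiberg bond orders in the IAO basis, at B3LYP-D3(BJ)/def2-SVP. At the transition state of the isopropyl member, H3-C3 and C4-H4 are about equally far along, and C4-H4 and H3-C3 are about equally far along at the transition state of the bromo member. Setting the members against each other over all three bonds, the two members are about the same in the H3-H4 distance, the H3-C3 distance, the C4-H4 distance, the share of its change in bond order that H3-H4 has made, the share of its change in bond order that H3-C3 has made and the share of its change in bond order that C4-H4 has made, all at the transition state. As for the position on the path, the transition state is central in both members.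

The step ends in the ring product and a hydrogen molecule, and here the reaction energy in electronic energy between the separate, relaxed molecules of the two sides at ωB97M-V/def2-TZVP//B3LYP-D3(BJ)/def2-SVP in the gas phase for the isopropyl member, 8.7 kcal/mol, and that for the bromo member, 9.4 kcal/mol, are about the same. Turning to the energies at the geometry level, the barrier in electronic energy above the reactant at its lowest located minimum at B3LYP-D3(BJ)/def2-SVP in the gas phase for the bromo member, 47.5 kcal/mol, is higher than that for the isopropyl member, 46.3 kcal/mol.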